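I start with the drawing: `Fc1ccc([C:3]#[N+:7][O-:9])cc1.CCO[C:2]#[CH:8]>>CCO[c:2]1[c:3](-c2ccc(F)cc2)[n:7][o:9][cH:8]1`. Let me read it atom by atom. On the left, C3 carries a benzene ring with a fluorine opposite the point of attachment. C3 is triple-bonded to N7, N7 bears the formal plus charge, and O9 bears the formal minus charge. So C3 and O9 are the two ends of a chain of three atoms. The other molecule is small. C2 carries an ethoxy group through its oxygen. C8 carries only a hydrogen. C2 and C8 are joined by a triple bond, and they are the two reacting ends of that molecule.

As drawn, from left to right, this step is a 1,3-dipolar cycloaddition of a nitrile oxide to an alkyne.

Now the right side. C3 is bonded to C2. O9 is bonded to C8. Those are the two bonds that form, C3-C2 and O9-C8. The product `CCO[c:2]1[cH:8][o:9][n:7][c:3]1-c1ccc(F)cc1` has a ring of five atoms. I check the groups. The fluorophenyl ring stays on C3, the ethoxy group stays on C2, and the hydrogen stays on C8. So the two large groups end up on neighbouring ring carbons. N7 is still bonded to both C3 and O9. C3-N7 and C2-C8 are drawn triple on the left and stand in the ring on the right.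

That is all the drawing gives me. I need numbers now, so I fix what they mean. What follows is electronic energy at B3LYP-D3(BJ)/def2-SVP in the gas phase, with each barrier counted from the complex of the two partners, wherever nothing else is named. Also, bond orders are Wiberg bond orders in the IAO basis.

I will watch C3-C2 and O9-C8 along the path. Where does the transition state lie? The transition state lies at 24% of the stretch of the path in which the bonds change. How far apart are C3 and C2 there, and O9 and C8? 24% into the stretch of the path in which the bonds change, the electronic energy at B3LYP-D3(BJ)/def2-SVP in the gas phase stands at 18.8 kcal/mol above the complex of the two partners; C3-C2 is 2.23 Å long (bond order 0.26), O9-C8 is 2.33 Å long (0.21). How high is the barrier? The calculation gives a barrier of 18.8 kcal/mol above the complex of the two partners, in electronic energy at B3LYP-D3(BJ)/def2-SVP in the gas phase, and beside it a barrier of 21.9 kcal/mol above the complex of the two partners, in electronic energy at ωB97M-V/def2-TZVP//B3LYP-D3(BJ)/def2-SVP in the gas phase. How far have the two forming bonds come at the transition state? The two forming bonds have made 20% of their change in bond order at the transition state, on average: by that measure (under 40% early, over 60% late) it is early; where it lies on the way, in per cent of the stretch, is another measure. Along the path the bonds change in one stage.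

I return to C3-C2 and O9-C8 at the next point: 76% into the stretch of the path in which the bonds change, the electronic energy at B3LYP-D3(BJ)/def2-SVP in the gas phase stands at 30.7 kcal/mol below the complex of the two partners; C3-C2 is 1.61 Å long (bond order 0.98), O9-C8 is 1.78 Å long (0.83). The path goes on beyond the point at 76% of that stretch: the energy there is still 45.5 kcal/mol above the minimum at the product end of the path. For the whole step I get a -76.2 kcal/mol reaction energy between the minima at the two ends of the path, in electronic energy at B3LYP-D3(BJ)/def2-SVP in the gas phase.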